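`COC(=O)[CH:6]=[N+:8]=[N-:2].C[C:3]#[CH:9]`

Start with the ring of five reacting atoms: C6, N8, N2, C3 and C9. Count them yourself: three come from the diazo compound, C6, N8 and N2, and two from the alkyne, C3 and C9. You can trace them on the reaction as drawn, `COC(=O)[CH:6]=[N+:8]=[N-:2].C[C:3]#[CH:9]>>COC(=O)[C@H:6]1[N:8]=[N:2][C:3](C)=[CH:9]1`.

As drawn, from left to right, this step is a 1,3-dipolar cycloaddition of a diazo compound to an alkyne.

Take the left side atom by atom with me. In the diazo compound, C6 carries a hydrogen and the ester group, and a double bond joins it to N8, which bears the formal positive charge. N2 sits at the terminus and bears the formal negative charge. In the alkyne, C3 carries the methyl group, C9 carries a hydrogen, and a triple bond joins the two.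

Now walk round the ring on the right side. C6-C9 forms and N2-C3 forms: those are the two new bonds, and they close the ring. C6-N8 drops to a single bond. C9-C3 is drawn as a double bond there, with the methyl group still on C3 and the hydrogen still on C9. The formal charges on N8 and N2 are gone. The ester group stays on C6, outside the ring.

Two conventions come next. Energies are given in electronic energy at B3LYP-D3(BJ)/def2-SVP in the gas phase and a barrier is counted from the complex of the two partners, unless something else is named. Also, by bond order is meant the Wiberg bond order in the IAO basis, by charge the IAO charge.

Put your finger on C6 and C9, then on N2 and C3. 4% of the way along the stretch of the path in which the bonds change, the electronic energy at B3LYP-D3(BJ)/def2-SVP in the gas phase lies 13.7 kcal/mol above the complex of the two partners; C6-C9 measures 2.52 Å (bond order 0.07), N2-C3 measures 2.57 Å (0.06).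

Where does the transition state lie? The transition state comes at 32% of the stretch of the path in which the bonds change.

And is that early or late? Early or late is judged here by the bond orders: on average the two forming bonds have come 28% of their way at the transition state (early under 40%, late over 60%), which makes it early; the place on the way, in per cent of the stretch, is a second measure.

How high does the energy stand there? Here the calculation finds a 22.1 kcal/mol barrier at B3LYP-D3(BJ)/def2-SVP in the gas phase, in electronic energy, above the complex of the two partners. Beside that stands a 24.1 kcal/mol barrier at ωB97M-V/def2-TZVP//B3LYP-D3(BJ)/def2-SVP in the gas phase, in electronic energy, above the complex of the two partners.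

The shape of this transition state is s-trans: the carbonyl group on C6 has its oxygen on the side of its bond to C6 away from the double bond C6-N8. The path has a single stage.

Now go back to the same atoms, C6 with C9 and N2 with C3, and read them again. 51% of the way along the stretch of the path in which the bonds change, the electronic energy at B3LYP-D3(BJ)/def2-SVP in the gas phase lies 15.4 kcal/mol above the complex of the two partners; C6-C9 measures 1.97 Å (bond order 0.61), N2-C3 measures 2.10 Å (0.52).

From the point at 51% of that stretch the energy has 54.8 kcal/mol yet to fall to the minimum at the product end of the path. The step as a whole comes with a reaction energy of -39.4 kcal/mol at B3LYP-D3(BJ)/def2-SVP in the gas phase, in electronic energy, between the minima at the two ends of the path.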